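The forecaster could see the drawn structures, the list of bonds that change, and the method to be used; it could see no energy, no distance and no bond order. The reaction is `C[CH:2](C)[NH:9][CH2:5][CH:4](N)O>>C[C-:2](C)[NH+:9]=[CH2:5].N[CH2:4]O`. In the reactant `C[CH:2](C)[NH:9][CH2:5][CH:4](N)O`, H2 sits on C2, the carbon that carries two methyl groups, and C2 is bonded to N9. N9 is bonded to C5, and C5 to C4, the carbon that bears the amino and hydroxyl groups. Between reactant and products C2-H2 breaks, C4-C5 breaks and C4-H2 forms. The five atoms H2, C2, N9, C5 and C4 make up the ring of the transition state. The products are `[CH2:5]=[NH+:9][C-:2](C)C`, drawn with a negative charge on C2 and a positive charge on N9, and `NCO`.

The forecaster reasoned that the nitrogen fragment, keeping its proton, could not become a neutral imine and would be left with separated charges. It thought that the two methyl groups would do the negative carbon no good. It reasoned that the lone-pair groups on C4 would make that carbon a reluctant taker of H2. The forecaster concluded that the products should lie above the reactant in energy, with nothing in the gas phase to help the charges. From that the forecaster inferred a late transition state, and it expected a long C2-H2 distance. It expected C4-C5 to be clearly stretched, and it expected the barrier to be large.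

Now the geometry of the saddle point. The calculation gives C4-H2 at 1.49 Å and C2-H2 at 1.30 Å and C4-C5 at 2.61 Å at the transition state. On the two contacts of H2: C2-H2 at the transition state, 1.30 Å, is shorter than C4-H2, 1.49 Å.

To ask how much each bond has changed, a convention is needed: charges are IAO charges and bond orders are Wiberg bond orders in the IAO basis, at B3LYP-D3(BJ)/def2-SVP on the data set's geometries. The calculation gives C2-H2 with a bond order of 0.53 at the transition state and C4-C5 with a bond order of 0.31, and the new bond appears as C4-H2 with a bond order of 0.40. On the shares of change: C2-H2 stands at 42% of its change in bond order, and C4-C5 stands at 68% of its change in bond order. For the bond to C4, C4-H2 stands at 42% of its change in bond order. On the two breaking bonds: C4-C5 is further along than C2-H2 at the transition state. Over the set, the three forming and breaking bonds have made 51% of their change in bond order on average at the transition state. The bond between C2 and N9, drawn single on both sides, shows up as C2-N9 with a bond order of 1.10. As for charge, the calculation finds C2 with a charge of 0.01 e and C5 with a charge of -0.25 e.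

Next the energies, and here the convention: the level is B3LYP-D3/TZVP in the gas phase and the energies are given in electronic energy, unless something else is named; a barrier is counted from the reactant as the data set optimised it on its own. The saddle point and the energies, at B3LYP-D3/TZVP, come from the RGD1 data set, which assigned the saddle point to this reaction with a trained classifier and reports no path followed from it at a DFT level; ours, on the data set's geometries, are the bond orders and charges, at B3LYP-D3(BJ)/def2-SVP. For the forward step the calculation gives a barrier in electronic energy at B3LYP-D3/TZVP in the gas phase (above the reactant as the data set optimised it on its own) that comes to 82.5 kcal/mol. Between the two sides it gives a reaction energy in electronic energy at B3LYP-D3/TZVP in the gas phase (between the molecules of the two sides, each as the data set optimised it on its own) that comes to 48.6 kcal/mol. For the way back it gives a reverse barrier in electronic energy at B3LYP-D3/TZVP in the gas phase (above the separate products, each as the data set optimised it on its own) that comes to 33.9 kcal/mol.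

That leaves the verdicts, item by item. On the bond from C2 to the hydrogen: the blind forecast of 1.42 Å for C2-H2 at the transition state was 0.12 Å too long, which counts as a hit. On the carbon-carbon bond: the forecast of 2.15 Å for C4-C5 was 0.46 Å too short. On the position of the saddle point: the blind forecast that the transition state would be late does not hold: the transition state is central. On the barrier: the blind forecast of 58.0 kcal/mol for the barrier in electronic energy at B3LYP-D3/TZVP in the gas phase (above the reactant as the data set optimised it on its own) was 24.5 kcal/mol too low.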